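For the step `c1ccc([C:6]#[N+:4][CH2-:9])cc1.c1cc([C:7]#[CH:3])ccn1>>c1ccc([C:6]2=[N:4][CH2:9][CH:3]=[C:7]2c2ccncc2)cc1`, the question is how high the barrier stands, how long the two forming bonds are at the transition state, and where on the path that state lies.

The forecaster could see the drawn structures, the bonds that change, the level, the medium and the question; it could see no number of the calculation. As drawn, from left to right, this step is a 1,3-dipolar cycloaddition of a nitrile ylide to an alkyne. Partner A is `[CH2-:9][N+:4]#[C:6]c1ccccc1`, which bears N4, C6 and C9, and partner B is `[CH:3]#[C:7]c1ccncc1`, which bears C3 and C7. In partner A, C6 carries the phenyl group and is joined by a triple bond to N4, which bears a formal positive charge, and N4 is joined to the methylene carbon C9, which bears a formal negative charge. In partner B, C7 carries the pyridyl group and is joined by a triple bond to the terminal carbon C3. Two bonds form, C6-C7 and C9-C3. The product as drawn has a five-membered ring with the phenyl group and the pyridyl group on neighbouring carbons. That ring holds one carbon-nitrogen double bond and one carbon-carbon double bond.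

The forecaster pictured the highest occupied orbital of partner A as concentrated on C9, probably mistakenly, since in a nitrile ylide of this kind that orbital is usually taken to be largest on the nitrile carbon, C6. It reasoned that the pyridyl group would polarise partner B and give its lowest empty orbital the larger coefficient on C3. On the forecaster's picture, matching these large coefficients should make C9-C3 the shorter contact at the transition state. C6-C7 would stay long, since it joins the two substituted carbons and, on the same probably mistaken picture, C6 should be the less nucleophilic end. The forecaster reasoned that the gap from the occupied orbital of partner A to the empty orbital of partner B would be small, and that the pyridyl group would make it smaller still. The linear alkyne should also cost little distortion before bonding begins. The forecaster concluded that these two points would keep the barrier down. The transition state should then be early, with both forming bonds still long and the reactants hardly distorted.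

Turning to energies, energies are given in electronic energy at ωB97M-V/def2-TZVP//B3LYP-D3(BJ)/def2-SVP in the gas phase, unless something else is named, and a barrier is counted from the separated molecules. The frontier orbitals of the partners are the place to begin: the calculation places the HOMO of partner A at -5.4 eV at B3LYP-D3(BJ)/def2-SVP and the LUMO of partner B at -1.7 eV at B3LYP-D3(BJ)/def2-SVP. The reverse pairing uses the HOMO of partner B at -7.2 eV at B3LYP-D3(BJ)/def2-SVP and the LUMO of partner A at -1.6 eV at B3LYP-D3(BJ)/def2-SVP. The gap from the HOMO of partner A to the LUMO of partner B at B3LYP-D3(BJ)/def2-SVP, 3.8 eV, is smaller than the gap from the HOMO of partner B to the LUMO of partner A at B3LYP-D3(BJ)/def2-SVP, 5.6 eV. The path itself comes next, and the path has a single stage. For the height of its saddle point, the barrier in electronic energy above the separated molecules in the gas phase, always with the saddle point and the minima on both sides as optimised at B3LYP-D3(BJ)/def2-SVP, comes to 2.1 kcal/mol at PBE0-D3(BJ)/def2-TZVP, 4.8 kcal/mol at ωB97X-D/def2-SVP and 6.4 kcal/mol at ωB97M-V/def2-TZVP. The blind forecast of 10.0 kcal/mol for the barrier in electronic energy above the separated molecules at ωB97M-V/def2-TZVP//B3LYP-D3(BJ)/def2-SVP in the gas phase came out 3.6 kcal/mol too high. Over the whole step the calculation gives a reaction energy of -95.8 kcal/mol in electronic energy between the separate, relaxed molecules of the two sides at ωB97M-V/def2-TZVP//B3LYP-D3(BJ)/def2-SVP in the gas phase.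

The geometry of the saddle point opens with the bond to the terminal carbon: the optimised structure has C9-C3 measuring 2.39 Å at the transition state. The forecast of 2.25 Å for C9-C3 came out 0.14 Å too short, which counts as a hit. In the same structure the bond between the substituted carbons appears as C6-C7 measuring 2.60 Å. On this contact, the forecast of 2.65 Å for C6-C7 came out 0.05 Å too long, which counts as a hit. The closed ring has C9-C3 measuring 1.50 Å at the product end of the path and C6-C7 measuring 1.50 Å.

For the state of the bonds, by bond order is meant the Wiberg bond order in the IAO basis, by charge the IAO charge, at B3LYP-D3(BJ)/def2-SVP. The saddle point carries C9-C3 with a bond order of 0.25 at the transition state and C6-C7 with a bond order of 0.12. Inside the partners the same structure has C7-C3 with a bond order of 2.59 and C9-N4 with a bond order of 1.37. On charge transfer, partner A has given up 0.18 e of charge at the transition state, and partner B has taken up 0.18 e of charge at the transition state. Atom by atom, the path runs from C6 with a charge of -0.08 e at the reactant end of the path to C6 with a charge of 0.11 e at the transition state. At the methylene end it runs from C9 with a charge of -0.29 e at the reactant end of the path to C9 with a charge of -0.27 e at the transition state. Along the path C9-C3 changes before C6-C7. C9-C3 stands at 24% of its change in bond order at the transition state, and C6-C7 stands at 11% of its change in bond order. On average the two forming bonds stand at 17% of their change in bond order. As for the position of the saddle point on the path, the blind forecast that the transition state would be early holds: the transition state is early.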